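`C[C:4](=[CH2:2])[O:9][CH2:1]/[CH:3]=[CH:7]/c1ccc(Cl)cc1`

Reading the drawing: C4 carries a methyl group and O9, and a double bond joins it to the methylene end C2. O9 is also bonded to C1, a methylene carbon, and C1 is bonded to C3. A double bond joins C3 to C7, and C7 carries the para-chlorophenyl group. The step as drawn: `C[C:4](=[CH2:2])[O:9][CH2:1]/[CH:3]=[CH:7]/c1ccc(Cl)cc1>>C[C:4]([CH2:2][C@H:7](c1ccc(Cl)cc1)[CH:3]=[CH2:1])=[O:9]`.

The step drawn here, read from left to right, is a Claisen-type [3,3]-sigmatropic rearrangement of an allyl vinyl or allyl aryl ether, sulfide or amine.

On the drawing, C2-C7 forms and O9-C1 breaks. C4-O9 rises to a double bond and C2-C4 drops to a single bond. C1-C3 rises to a double bond and C3-C7 drops to a single bond.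

A note for reading the bonds later: the charges are IAO charges and the bond orders are of Wiberg's kind, in the IAO basis.

From the structures alone, the aryl group on C7 would be expected to stabilize the allyl half as it loosens from O9. The forecaster reasoned that this stabilization would make the transition state more dissociative. The methyl group on C4 was expected to help the carbon-oxygen bond break as well. The forecaster concluded that the breaking of O9-C1 would lead the forming of C2-C7. The forecaster judged that the transition state would be early, since the aryl-stabilized allyl fragment should be reached with little progress along the new bond. The boat shape of the ring should cost extra, and the aryl group should lower the barrier somewhat. The whole change was expected to run as a single stage with no intermediate.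

Now the path, and a convention for everything that comes: unless the sentence names something else, read every energy as electronic energy at B3LYP-D3(BJ)/def2-SVP in the gas phase and every barrier as measured from the minimum at the reactant end of the path. The transition state computed for this step is a boat; the chair lies lower in energy.

Start with the pair C2-C7 and O9-C1: at 1% of the stretch of the path in which the bonds change, the electronic energy at B3LYP-D3(BJ)/def2-SVP in the gas phase is 14.6 kcal/mol above the minimum at the reactant end of the path, with C2-C7 at 2.76 Å (bond order 0.03), O9-C1 at 1.48 Å (0.87).

Where does the transition state lie? The transition state comes at 42% of the stretch of the path in which the bonds change.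

For its height, the calculation gives a barrier of 34.8 kcal/mol in electronic energy above the minimum at the reactant end of the path at ωB97M-V/def2-TZVP//B3LYP-D3(BJ)/def2-SVP in the gas phase. Beside it stands a barrier of 28.4 kcal/mol in electronic energy above the minimum at the reactant end of the path at B3LYP-D3(BJ)/def2-SVP in the gas phase. The blind forecast of 32.0 kcal/mol for the barrier in electronic energy above the minimum at the reactant end of the path at B3LYP-D3(BJ)/def2-SVP in the gas phase came out 3.6 kcal/mol too high.

Now the position of the saddle point on the way: the blind forecast that the transition state would be early does not hold: at the transition state the two forming and breaking bonds stand, on average, at 45% of their change in bond order; under 40% counts as early and over 60% as late, so it is central; the per cent of the stretch measures something else, the place on the way. O9-C1 is further along than C2-C7 at the transition state.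

Do C2-C7 and O9-C1 change together or one after the other? The blind forecast that O9-C1 would change before C2-C7 along the path holds: along the path O9-C1 changes before C2-C7. Taking each bond on its own, O9-C1 reaches half of its change at 33% of the stretch of the path in which the bonds change, and C2-C7 reaches half of its change at 60% of that stretch.

And how many stages does the path have? The blind forecast that the path would run in one stage holds: the path runs in one stage.

Then back to C2-C7 and O9-C1: at 100% of the stretch of the path in which the bonds change, the electronic energy at B3LYP-D3(BJ)/def2-SVP in the gas phase is 2.7 kcal/mol above the minimum at the reactant end of the path, with C2-C7 at 1.70 Å (bond order 0.88), O9-C1 at 2.52 Å (0.02).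

At 100% of that stretch the path is not yet at its end: the energy there lies 16.9 kcal/mol above the minimum at the product end of the path. The step as a whole comes out with a -14.2 kcal/mol reaction energy in electronic energy between the minima at the two ends of the path at B3LYP-D3(BJ)/def2-SVP in the gas phase.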